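I start with what sits on the atoms. The reaction as drawn is `C/[CH:2]=[C:6](/C)[C:1](N)=[C:8](N)N>>C[C@H:2]1[C:8](N)(N)[C:1](N)=[C:6]1C`. On the left, C8 carries two amino groups and C1 carries one amino group. C6 carries a methyl group. C2 carries a methyl group and a hydrogen. The chain runs C2, C6, C1, C8, with a double bond between C2 and C6 and another between C1 and C8. That is a diene, with both of its end carbons substituted. On the right the substituents are all still in place, and a four-membered ring has appeared. Its members are C2, C8, C1 and C6.

Now the bookkeeping. C8-C2 forms. C1-C8 drops to a single bond. C6-C2 drops to a single bond. C1-C6 rises to a double bond. So four bonds change, and C8-C2 is the new one. At the transition state the reacting atoms form a ring of four atoms. That much I can commit to from the drawings.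

What stays open? Where on the path does the transition state lie? How high does it stand? In how many stages do the bonds change? Where does the right side end up relative to the left? I write these down and leave them unanswered for now.

Before I read any energy I fix the terms: what follows is electronic energy at B3LYP-D3(BJ)/def2-SVP in the gas phase wherever nothing else is named, with each barrier counted from the minimum at the reactant end of the path. Also, by bond order is meant the Wiberg bond order in the IAO basis.

I walk the path from the reactant end. The atoms to watch are C8 and C2, the two ends of the chain. In the calculation, at 1% of the stretch of the path in which the bonds change the electronic energy at B3LYP-D3(BJ)/def2-SVP in the gas phase is 22.2 kcal/mol above the minimum at the reactant end of the path, with C8-C2 at 2.79 Å (bond order 0.09).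

Next, the top of the path. Where does it come? The calculation finds that the transition state comes at 56% of the stretch of the path in which the bonds change. Judged by how far the bond changes have come, the transition state is central. Now its height. The transition state carries a barrier in electronic energy above the minimum at the reactant end of the path at B3LYP-D3(BJ)/def2-SVP in the gas phase that comes to 40.1 kcal/mol. Beside it stands a barrier in electronic energy above the minimum at the reactant end of the path at ωB97M-V/def2-TZVP//B3LYP-D3(BJ)/def2-SVP in the gas phase that comes to 42.0 kcal/mol. That gives me the height, and I move on.

Now the new bond again. At what point is the change in C8-C2 halfway done? On the computed path, C8-C2 is half changed at 60% of the stretch of the path in which the bonds change. And the stages? Along the path the bonds change in one stage. That question is closed too.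

One more look at the gap between C8 and C2, this time past the transition state. Then, in the calculation, at 96% of the stretch of the path in which the bonds change the electronic energy at B3LYP-D3(BJ)/def2-SVP in the gas phase is 23.0 kcal/mol above the minimum at the reactant end of the path, with C8-C2 at 1.72 Å (bond order 0.85). The point at 96% of that stretch is not the path's end: its energy stands 14.2 kcal/mol above the minimum at the product end of the path. The reaction as a whole carries an 8.8 kcal/mol reaction energy in electronic energy between the minima at the two ends of the path at B3LYP-D3(BJ)/def2-SVP in the gas phase.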